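How high is the barrier when this rhodium complex hands its hydrogen to the alkene? Here is the step, the one we talked about for your series: `[RhH:4]<-1(<-[C-]#[O+])(<-[CH:2](Cn2nc(-c3c(OC)ccc(Br)c3)cc2)=[CH2:3]1)(<-[C-]#[O+])<-[P](C)(C)c1ccccc1>>[Rh:4]([C@H:2]([CH3:3])Cn1ccc(n1)-c1c(OC)ccc(c1)Br)(<-[P](c1ccccc1)(C)C)(<-[C-]#[O+])<-[C-]#[O+]`. A neural network potential named OrbMol v2 produced energies and structures. Start with the metal, then walk outward. The ligands on Rh4 at the start include dimethylphenylphosphine and two carbon monoxide ligands. Beside them Rh4 holds H4 and grips the alkene C2-C3 side-on. C3 is the open methylene end of that alkene. C2 carries a methylene link to a ring nitrogen of a pyrazole, and that pyrazole bears a benzene ring. The methoxy group sits on the ring carbon next to the pyrazole link, and the bromine sits further round. All of that side chain rides along as a spectator. The change drawn is an insertion of an alkene into a rhodium-hydrogen bond that gives the branched alkyl. Which alkene carbon takes H4, then? In the drawing C3-H4 forms while Rh4-H4 and Rh4-C3 break. The product keeps Rh4 on C2, now a stereocentre bearing C3 as a methyl group, one hydrogen and the methylene link. The drawing gives connections and leaves the path open, and that is where the questions start. How does the alkene sit against the hydrogen before anything moves? At the start the alkene lies across the line from Rh4 to H4, so its turn is part of the climb. How far has H4 travelled at the summit? In the starting form Rh4-H4 is 1.57 Å, at the top of the barrier 1.63 Å. C3-H4 runs from 1.61 Å at the top of the barrier to 1.09 Å in the final form. What still holds the carbons to the metal there? Rh4-C3 comes to 2.27 Å at the top of the barrier, and Rh4-C2 is 2.15 Å at the top of the barrier. What does the alkene itself do along the way? In the starting form C2-C3 is 1.39 Å, at the top of the barrier 1.42 Å, in the final form 1.53 Å. What angles frame the moving hydrogen? The angle C2-Rh4-H4 is 80° at the top of the barrier, and the angle Rh4-H4-C3 measures 89° at the top of the barrier. Now for the cost of the climb. OrbMol v2 aims to copy ωB97M-V/def2-TZVPD; a small network taught at that level on like steps corrected its electronic energies. How many ligand arrangements entered the count? One arrangement of the ligands was computed. The measure is gas-phase electronic energy, from the starting form. The step climbs over a barrier of 14.2 kcal/mol. One initial conformer lies behind the barrier. The same summit gives an activation barrier of 23.3 kcal/mol for the way back. The second minimum sits 9.1 kcal/mol below the first. One caution to keep beside these figures when you quote them: zero-point energy is left out of the electronic energies, while a hydrogen moves in this step.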